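`O=c1o[cH:6][c:8](F)[cH:9][cH:2]1.c1csc([C:1]#[CH:7])c1>>O=C1O[C@@H:6]2[C:8](F)=[CH:9][C@H:2]1[C:1](c1cccs1)=[CH:7]2`

`C[c:8]1[cH:9][cH:2]c(=O)o[cH:6]1.c1csc([C:1]#[CH:7])c1>>C[C:8]1=[CH:9][C@@H:2]2C(=O)O[C@H:6]1[CH:7]=[C:1]2c1cccs1`

Read from left to right, both reactions drawn here are of one class: each is a Diels-Alder reaction of a 2-pyrone with an alkyne.

The two reactions differ in a single group, the one on C8: the fluoro member carries a fluorine atom there, the methyl member a methyl group. In both members one reactant is a pyrone, a six-membered unsaturated lactone whose ring runs from the carbonyl carbon through the ring oxygen to C6, C8, C9 and C2, and closes back on the carbonyl carbon. C6 is bonded to the ring oxygen, and C2 to the carbonyl carbon. The other reactant, the same in both members, is a terminal alkyne: C1 bears a thiophene ring and C7 bears hydrogen. Two bonds form, C2-C1 and C6-C7, and no bond breaks. In the pyrone ring, C8-C6 and C2-C9 drop to single bonds and C9-C8 rises to a double bond. The C1-C7 triple bond drops to a double bond. C8 forms neither of the new bonds; it stands directly next to C6, which does. Each product is a bridged bicyclic lactone. Its new six-membered carbon ring runs through C2, C9, C8, C6, C7 and C1 and holds the double bonds C9-C8 and C1-C7, while the carbonyl carbon and the ring oxygen span C2 and C6 as a bridge. The thiophene ring stays on C1, and the fluorine atom or the methyl group stays on C8.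

The zero of both barriers is the separated molecules; the energies at both levels rest on the geometries optimised at B3LYP-D3(BJ)/def2-SVP; no lower barrier is named where the two lie within 1.0 kcal/mol; all barriers here are electronic energies in the gas phase.

At B3LYP-D3(BJ)/def2-SVP, the fluoro member has a barrier of 14.6 kcal/mol and the methyl member one of 16.1 kcal/mol; the gap is 1.5 kcal/mol, and the lower barrier is the fluoro member's.

For the fluoro member the barrier at ωB97M-V/def2-TZVP is 25.0 kcal/mol, for the methyl member it is 24.9 kcal/mol; the gap, 0.1 kcal/mol, is too close to call.

The fluoro member's barrier moves by +10.4 kcal/mol from B3LYP-D3(BJ)/def2-SVP to ωB97M-V/def2-TZVP, the methyl member's by +8.8 kcal/mol; the methyl member's barrier less the fluoro member's makes a gap of +1.5 kcal/mol before the change and of -0.1 kcal/mol after, a move of 1.6 kcal/mol.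

For the 533 pairs counted in this class, which 315 reactions make up, the median size of a barrier's move is 4.6 kcal/mol, that of a gap's move 0.6 kcal/mol; 1.4 kcal/mol or less is the move of eight gaps in ten; where the gap is called at B3LYP-D3(BJ)/def2-SVP, in 344 pairs, the order holds at ωB97M-V/def2-TZVP in 251, turns in 14 and is too close to call in 79; the count takes in this pair too.

If a further pair of this class is in question, the gap at ωB97M-V/def2-TZVP is usually found within 1.4 kcal/mol of the gap at B3LYP-D3(BJ)/def2-SVP; a single barrier is another matter: its median move, 4.6 kcal/mol, is at least twice the gap's, 0.6 kcal/mol; none of these numbers says how accurate either level is.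

This pair's own move of the gap, 1.6 kcal/mol, lies beyond the 1.4 kcal/mol that covers eight cases of ten; the fluoro member has the lower barrier at B3LYP-D3(BJ)/def2-SVP; at ωB97M-V/def2-TZVP the two are too close to call.

How often such an estimate holds was counted on some computed cases of the class; for further cases it may hold less often.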